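`C[SiH:8](C)[CH2:4][C:9](c1cc(F)cc(F)c1)=[O:6]>>C[SiH:8](C)[O:6][C:9](c1cc(F)cc(F)c1)=[CH2:4]`

`C[SiH:8](C)[CH2:4][CH:9]=[O:6]>>C[SiH:8](C)[O:6][CH:9]=[CH2:4]`

The two reactions shown share their class: either one, taken from left to right as drawn, is a 1,3-shift of a silyl group from carbon to oxygen.

The single change between the two structures is the group on C9: a 3,5-difluorophenyl ring in the 3,5-difluorophenyl member, a hydrogen atom in the hydrogen member. On the left-hand side of each reaction, Si8 carries two methyl groups and a hydrogen atom and is bonded to C4, a methylene carbon; C4 is bonded to C9, and C9 is double-bonded to O6. That makes the left-hand side a ketone in the 3,5-difluorophenyl member and an aldehyde in the hydrogen member. On the right-hand side, Si8 is bonded to O6, O6 to C9, and C9 is double-bonded to C4, now a terminal methylene: a silyl enol ether in both members. The new bond is Si8-O6; Si8-C4 is lost. C4-C9 rises to a double bond and C9-O6 drops to a single bond. The varied group is bonded directly to C9 on both sides, an atom with both of those bonds, and it stands next to C4 and O6, which hold the bonds to Si8. In the 3,5-difluorophenyl member the two fluorine atoms are further off, on ring carbons two ring bonds from the ring carbon bonded to C9.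

Both reaction energies are defined alike: the difference between the reactant and the product, each at its lowest located minimum, with the left-hand side subtracted; two reaction energies within 1.0 kcal/mol of each other are too close to call; otherwise the more negative one is named as the lower; at neither level is a structure relaxed again: reactants and products stand as optimised at B3LYP-D3(BJ)/def2-SVP; gas phase and electronic energy are common to the four reaction energies.

For the reaction energy at B3LYP-D3(BJ)/def2-SVP the calculation returns -7.3 kcal/mol for the 3,5-difluorophenyl member and -9.5 kcal/mol for the hydrogen member: the hydrogen member is lower in reaction energy by 2.2 kcal/mol.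

The reaction energies at ωB97M-V/def2-TZVP are -9.2 kcal/mol (the 3,5-difluorophenyl member) and -11.5 kcal/mol (the hydrogen member), so that the hydrogen member lies 2.3 kcal/mol lower.

Run the hydrogen member's reaction forwards and the 3,5-difluorophenyl member's backwards, on paper: the energy of that exchange is the hydrogen member's reaction energy less the 3,5-difluorophenyl member's.

On going from B3LYP-D3(BJ)/def2-SVP to ωB97M-V/def2-TZVP the reaction energy of the 3,5-difluorophenyl member shifts by -1.9 kcal/mol, the one of the hydrogen member by -2.0 kcal/mol; with its sign, the difference is -2.2 kcal/mol before and -2.3 kcal/mol after the change, 0.1 kcal/mol apart.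

For 196 pairs from 185 reactions of the class, 0.6 kcal/mol is the median size of a difference's change, 1.6 kcal/mol that of a reaction energy's shift; in eight pairs out of ten the change is 1.2 kcal/mol or less; ranking is possible at B3LYP-D3(BJ)/def2-SVP for 145 pairs: at ωB97M-V/def2-TZVP the ranking comes out the same in 129, opposite in none, too close to call in 16; this pair was itself counted.

On a further pair from this class, the difference at ωB97M-V/def2-TZVP can be put equal to the one at B3LYP-D3(BJ)/def2-SVP, a rule that is off by 1.2 kcal/mol or less eight times out of ten; the ranking is kept in 129 of 145 ranked pairs; for a single reaction energy the median shift is 1.6 kcal/mol, two times the difference's 0.6 kcal/mol or more; what is measured is the change of level, not the error of either level.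

Carried over unchanged, this pair's difference would be off by 0.1 kcal/mol, within the 1.2 kcal/mol allowed; and the hydrogen member keeps the lower reaction energy from B3LYP-D3(BJ)/def2-SVP to ωB97M-V/def2-TZVP.

How often such an estimate holds was counted on some computed cases of the class; for further cases it may hold less often.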